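We start with the bonds that the drawing asks for, `Clc1ccc([C:5]#[CH:7])cc1.C[B:3](Cl)[Cl:9]>>C[B:3](Cl)/[C:5](c1ccc(Cl)cc1)=[CH:7]\[Cl:9]`: C5-B3 forms, C7-Cl9 forms, and B3-Cl9 breaks. That makes two bonds to form and one to break, and C5-C7 is drawn triple on the left and double on the right.

The step drawn here, read from left to right, is a haloboration of an alkyne, boron and the halogen adding to one side over four centres.

Partner A is `[CH:7]#[C:5]c1ccc(Cl)cc1`, which bears C5 and C7, and partner B is `C[B:3](Cl)[Cl:9]`, which bears B3 and Cl9. Let us look at what sits on the reacting atoms. C5 carries the benzene ring with its chlorine, and C7 carries a hydrogen. B3 keeps its methyl group and its second chlorine throughout, so these stay as spectators in the drawing. Cl9 has to travel from B3 to C7, while B3 itself picks up C5.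

That leaves us several questions for the board. Is there one saddle point between the two ends, or an intermediate on the way? How far has each bond come at the top? Which of the two new bonds starts moving first? And which partner gives electrons?

Take the saddle point. It is a true one, with a single imaginary frequency of 261i cm-1, and the optimised structure has 1.74 Å for C5-B3 and 2.41 Å for C7-Cl9 and 1.96 Å for B3-Cl9 at the transition state. To give those distances some scale, we put beside them B3-Cl9 at 1.77 Å at the reactant end of the path, and then C5-B3 at 1.58 Å at the product end of the path and C7-Cl9 at 1.75 Å.

Now, how far has each bond travelled? Here by bond order is meant the Wiberg bond order in the IAO basis, by charge the IAO charge, at B3LYP-D3(BJ)/def2-SVP. C5-B3 stands at 63% of its change in bond order at the transition state. On the chlorine's side, C7-Cl9 stands at 25% of its change in bond order, and B3-Cl9 stands at 36% of its change in bond order. On average the three forming and breaking bonds stand at 41% of their change in bond order.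

What about the sequence along the way? Along the path C5-B3 changes before C7-Cl9, and along the path C7-Cl9 and B3-Cl9 change together. As for the overall shape, the path has a single stage, and the saddle point is central.

Next, the direction of electron flow between our two molecules. Partner A has given up 0.27 e of charge at the transition state, and partner B has taken up 0.27 e of charge at the transition state. The frontier orbitals speak to the same question: the gap from the HOMO of partner B to the LUMO of partner A at B3LYP-D3(BJ)/def2-SVP, 7.1 eV, is larger than the gap from the HOMO of partner A to the LUMO of partner B at B3LYP-D3(BJ)/def2-SVP, 5.4 eV. Now the charges on C7 and Cl9. The calculation places -0.21 e on C7 at the reactant end of the path and then 0.00 e on C7 at the transition state. On the migrating chlorine we read -0.07 e on Cl9 at the reactant end of the path and then -0.17 e on Cl9 at the transition state.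

Finally, we ask how high the top is and where the step ends. Unless something else is named, barriers are counted from the complex of the two partners and given in electronic energy, in the gas phase, at ωB97M-V/def2-TZVP//B3LYP-D3(BJ)/def2-SVP. The climb comes out as a barrier of 25.3 kcal/mol above the complex of the two partners, in electronic energy at ωB97M-V/def2-TZVP//B3LYP-D3(BJ)/def2-SVP in the gas phase. At the far end of the step stands a reaction energy that comes to -7.4 kcal/mol between the minima at the two ends of the path, in electronic energy at ωB97M-V/def2-TZVP//B3LYP-D3(BJ)/def2-SVP in the gas phase.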